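Let us start with what is drawn. The reactant `COC(OC)/[C:2](=[CH:5]/[CH:6]=[CH2:4])[CH:8]=[CH2:7]` is a chain of six carbons with three double bonds, and C2 carries a vinyl arm, C8 and C7, on one side and the allylidene arm, C5, C6 and C4, on the other. The dimethoxymethyl group sits on C2, an inner carbon of the chain, while the two methylene ends C4 and C7 carry only hydrogens. In the product `COC(OC)[C:2]1=[CH:8][CH2:7][CH2:4][CH:6]=[CH:5]1` the bond C4-C7 forms, so a six-membered ring closes. C6-C5 rises to a double bond and C2-C8 rises to a double bond. C4-C6 drops to a single bond, C5-C2 drops to a single bond, and C8-C7 drops to a single bond.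

How high should the climb be? The forecaster reasoned that the acetal group, standing away from the reacting ends, would do little electronically to the forming bond. It thought that the group would hamper the coiled arrangement of the chain and should push the barrier somewhat above that of an unsubstituted triene. For the reaction energy, the forecaster argued that trading a pi bond for a sigma bond should release energy, and it reasoned that lost conjugation and the cost of the ring would take part of that back.

Now we need a convention: what follows is electronic energy at ωB97M-V/def2-TZVP on geometries from B3LYP-D3(BJ)/def2-SVP in the gas phase wherever nothing else is named, with each barrier counted from the reactant at its lowest located minimum. For our triene the calculation gives a 28.5 kcal/mol barrier in electronic energy above the reactant at its lowest located minimum at ωB97M-V/def2-TZVP//B3LYP-D3(BJ)/def2-SVP in the gas phase. On that height, the blind forecast of 31.0 kcal/mol for the barrier in electronic energy above the reactant at its lowest located minimum at ωB97M-V/def2-TZVP//B3LYP-D3(BJ)/def2-SVP in the gas phase was 2.5 kcal/mol too high. The closure itself ends with a -22.9 kcal/mol reaction energy in electronic energy between the separate, relaxed molecules of the two sides at ωB97M-V/def2-TZVP//B3LYP-D3(BJ)/def2-SVP in the gas phase. The blind forecast of -15.0 kcal/mol for the reaction energy in electronic energy between the separate, relaxed molecules of the two sides at ωB97M-V/def2-TZVP//B3LYP-D3(BJ)/def2-SVP in the gas phase was 7.9 kcal/mol too high.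

Where do we count from? Along the path itself we also find a 23.0 kcal/mol barrier in electronic energy above the minimum at the reactant end of the path at ωB97M-V/def2-TZVP//B3LYP-D3(BJ)/def2-SVP in the gas phase.

Then we keep the geometries and change the level: with the saddle point and the minima on both sides kept as optimised at B3LYP-D3(BJ)/def2-SVP, the barrier in electronic energy above the reactant at its lowest located minimum in the gas phase comes to 25.8 kcal/mol at B3LYP-D3(BJ)/def2-SVP, 25.7 kcal/mol at B3LYP-D3(BJ)/6-31G(d), 27.1 kcal/mol at B3LYP-D3(BJ)/def2-TZVP, 28.7 kcal/mol at ωB97X-D/def2-TZVP and 28.5 kcal/mol at ωB97M-V/def2-TZVP. As shifts against the geometry's own level, set against B3LYP-D3(BJ)/def2-SVP, B3LYP-D3(BJ)/6-31G(d)//B3LYP-D3(BJ)/def2-SVP moves the barrier, counted from the reactant at its lowest located minimum, by 0.0 kcal/mol, which counts as about the same, both in electronic energy in the gas phase. With the triple-zeta basis, set against B3LYP-D3(BJ)/def2-SVP, B3LYP-D3(BJ)/def2-TZVP//B3LYP-D3(BJ)/def2-SVP raises the barrier, counted from the reactant at its lowest located minimum, by 1.3 kcal/mol, both in electronic energy in the gas phase. Finally, set against B3LYP-D3(BJ)/def2-SVP, ωB97X-D/def2-TZVP//B3LYP-D3(BJ)/def2-SVP raises the barrier, counted from the reactant at its lowest located minimum, by 2.9 kcal/mol, both in electronic energy in the gas phase.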